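`C/[CH:5]=[CH:7]/[CH2:4][CH2:2]/[CH:3]=[CH:1]/C1CC1`

One bond has to be made and one has to be broken: C5-C1 forms, joining the two end carbons of a six-carbon stretch, and C4-C2 breaks, cutting that stretch at its centre. The double bonds move in the same step: C7-C4 rises to a double bond, C2-C3 rises to a double bond, C5-C7 drops to a single bond and C3-C1 drops to a single bond.

The reactant is `C/[CH:5]=[CH:7]/[CH2:4][CH2:2]/[CH:3]=[CH:1]/C1CC1`, an open-chain diene with one double bond between C5 and C7 and the other between C3 and C1, both drawn trans. Two methylene carbons, C4 and C2, link the two double bonds. C5 carries a methyl group and one hydrogen. C1 carries one hydrogen and a cyclopropyl group, attached through one carbon of its three-membered ring. The two substituents therefore stand on the very atoms that have to bond to each other. C7 and C3 each carry one hydrogen and no substituent. At the transition state the reacting atoms, in the order C5, C7, C4, C2, C3, C1, form a ring of six atoms, with a boat shape.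

The product is `C[C@H:5]([CH:7]=[CH2:4])[C@@H:1](C1CC1)[CH:3]=[CH2:2]`, again an open-chain diene, with a rearranged carbon skeleton. C4 and C2, once neighbours, are now the methylene ends of two separate vinyl groups, one attached to C5 through C7 and the other attached to C1 through C3. The methyl group stays on C5 and the cyclopropyl group stays on C1, so the two substituents now stand on adjacent carbons at the centre of the molecule. Each of these two carbons bears four different groups: a hydrogen, a vinyl group, its own substituent and the neighbouring carbon. The product is drawn with a defined configuration at both.

As drawn, this reaction is a Cope rearrangement; a card of that class is counted over 34 such reactions that we have computed ourselves, each with a path that joins its two ends; all of them are computed here along the path that passes through a boat-shaped saddle point, and start from a 1,6-disubstituted 1,5-diene. At ωB97M-V/def2-TZVP//B3LYP-D3(BJ)/def2-SVP in the gas phase, all energies are electronic; a barrier counts from the minimum at the reactant end of the path. The card's barriers have a median of 47.8 kcal/mol; eight of ten lie between 45.8 kcal/mol and 49.7 kcal/mol. With each member left out in turn, the median of the others misses its barrier by 1.5 kcal/mol on the mean and comes within two kcal/mol for 68% of them. The card's estimate for this reaction, made without it, comes to 47.6 kcal/mol. Its calculated barrier is 49.7 kcal/mol. That lies at the upper edge of the span of the card's middle eight tenths. The estimate is 2.1 kcal/mol too low; this miss is larger than the card's mean error, 1.5 kcal/mol. At the saddle point, for C5-C1 the card's middle eight tenths run from 2.28 Å to 2.35 Å, the card's estimate is 2.31 Å, the calculated length 2.30 Å; for C4-C2 the card's middle eight tenths run from 2.31 Å to 2.44 Å, the card's estimate is 2.38 Å, the calculated length 2.34 Å. As judged by how far its bonds have changed, the saddle point is central.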